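`C[CH:3]=[N+:5]=[N-:6].C[C:1]#[C:4]C1OCCO1`

Five atoms, C3, N5, N6, C4 and C1, make up the ring in which the bonds change in this step: `C[CH:3]=[N+:5]=[N-:6].C[C:1]#[C:4]C1OCCO1>>C[C@H:3]1[N:5]=[N:6][C:4](C2OCCO2)=[C:1]1C`. The step drawn here, read from left to right, is a 1,3-dipolar cycloaddition of a diazo compound to an alkyne. Partner A is `C[CH:3]=[N+:5]=[N-:6]`, which bears C3, N5 and N6, and partner B is `C[C:1]#[C:4]C1OCCO1`, which bears C1 and C4.

Read from the drawing, two bonds form, C3-C1 and N6-C4, and these close the ring. C3-N5 drops to a single bond, and C1-C4, drawn as a triple bond, drops to a double bond. N5 is bonded to C3 and to N6 on both sides of the drawing, with formal charges on N5 and N6 on the left and none on the right. C3 bears a methyl group and a hydrogen, and it is a stereocentre in the product as drawn. C1 bears a methyl group. C4 bears a ring of three carbons and two oxygens, joined through the carbon that lies between the two oxygens.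

That leaves questions the drawing cannot settle. How far have the new bonds come at the transition state? Which partner gives up electrons on the way there? How high is the barrier, and where does the step end?

Geometry comes first. The optimised transition state, which has a single imaginary frequency of 426i cm-1, shows 2.29 Å for C3-C1 and 2.31 Å for N6-C4 at the transition state. The closed ring has C3-C1 measuring 1.50 Å at the product end of the path and N6-C4 measuring 1.43 Å. By bond order is meant the Wiberg bond order in the IAO basis, by charge the IAO charge, at B3LYP-D3(BJ)/def2-SVP. In those terms, the bond order of C3-C1 at the transition state, 0.29, and that of N6-C4, 0.24, are about the same. On average the two forming bonds stand at 25% of their change in bond order at the transition state. Within the partners, the transition state has a C3-N5 bond order of 1.31, a C1-C4 bond order of 2.50 and an N5-N6 bond order of 2.29.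

Where between the two ends of the path does this structure lie? The transition state is early. Does an intermediate stand between the partners and the ring? The path has a single stage.

Now the electrons. Partner A has given up 0.11 e of charge at the transition state, and partner B has taken up 0.11 e of charge at the transition state. For the carbon end of partner A, the calculation places -0.24 e on C3 at the reactant end of the path and then -0.13 e on C3 at the transition state. Beside these charges stand the frontier orbitals of the two partners, where the gap from the HOMO of partner A to the LUMO of partner B at B3LYP-D3(BJ)/def2-SVP, 6.6 eV, is larger than the gap from the HOMO of partner B to the LUMO of partner A at B3LYP-D3(BJ)/def2-SVP, 5.7 eV.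

Only now does energy enter. Energies are given in electronic energy at ωB97X-D/def2-SVP//B3LYP-D3(BJ)/def2-SVP in the gas phase and a barrier is counted from the complex of the two partners, unless something else is named. For this step the calculation gives a 21.4 kcal/mol barrier in electronic energy above the complex of the two partners at ωB97X-D/def2-SVP//B3LYP-D3(BJ)/def2-SVP in the gas phase. At the end of the step stands a -56.8 kcal/mol reaction energy in electronic energy between the minima at the two ends of the path at ωB97X-D/def2-SVP//B3LYP-D3(BJ)/def2-SVP in the gas phase.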